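`[H]/N=C1/C[O:5][C@H:9]([CH3:6])[O:4]1`

C9 is the reacting carbon in the five-membered ring of the reactant, and four partners sit on it: the ring oxygens O4 and O5, the methyl carbon C6 and the hydrogen H9. O4 is joined to the ring carbon that carries the imine group, O5 to the ring methylene. C9 is the only ring atom with a methyl group. The step as drawn is `[H]/N=C1/C[O:5][C@H:9]([CH3:6])[O:4]1>>[H]/N=C1/C[O+:5]=[C-:9][O:4]1.[CH4:6]`. The class of this step gathers steps that start from one molecule, drawn from two public data sets and recomputed at one level, in each of which, as here, a carbon-hydrogen bond forms, a carbon-carbon bond breaks, a carbon-hydrogen bond breaks and a carbon-oxygen single bond becomes a double bond. In the steps of one class the same bonds change and the same ones share an atom; the members have at most 10 non-hydrogen atoms.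

Which bonds to C9 are lost? C6-C9 breaks and C9-H9 breaks, which takes both the methyl group and the hydrogen from C9.

Where does H9 go? It passes to the methyl carbon: C6-H9 forms as a new bond.

How many molecules result? Two: methane, made of C6 with its three hydrogens and the former H9, and the ring compound that holds C9.

What does C9 bear in that ring compound? Its bonds to O4 and O5 alone. C9-O5 rises to a double bond, with a formal positive charge on O5 and a formal negative charge on C9.

Which atoms make up the ring at the saddle point? C6, H9 and C9 form a ring of three atoms there, with O4 and O5 outside it.

Both barriers count from the minimum at the reactant end of the path, at B3LYP-D3(BJ)/def2-SVP in the gas phase, with geometries and harmonic frequencies of that level; in this class one molecule passes through the saddle point. To the electronic barrier is added the change in zero-point energy, the energy that a molecule's vibrations keep even at absolute zero. For this step the calculation gives 82.9 kcal/mol in electronic energy and 78.0 kcal/mol with zero-point energy: its correction is -4.9 kcal/mol. Over 199 counted steps of the class: a median correction of -4.3 kcal/mol, -5.3 kcal/mol to -3.2 kcal/mol for four in five; this step's correction lies inside that range. On a further step of the class take 4.3 kcal/mol off the electronic barrier and keep a margin of 1.1 kcal/mol: that held in at least four of five counted steps. 82.9 kcal/mol less 4.3 kcal/mol leaves 78.6 kcal/mol; computed: 78.0 kcal/mol; the gap, 0.6 kcal/mol, lies inside the margin.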